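The bonds that have to be made and changed stand in the drawn reaction `Fc1ccc(/[CH:5]=[CH:4]/[CH:9]=[CH2:6])cc1.FC(F)[CH:8]=[O:1]>>Fc1ccc([C@@H:5]2[CH:4]=[CH:9][CH2:6][O:1][C@@H:8]2C(F)F)cc1`. C5-C8 and C6-O1 are the new bonds, and a ring of six atoms closes through C5, C4, C9, C6, O1 and C8. C8-O1 drops to a single bond, C5-C4 and C9-C6 each drop to a single bond, and C4-C9 rises to a double bond. The fluorophenyl group stays on C5 and the difluoromethyl group stays on C8. As drawn, from left to right, this step is a hetero-Diels-Alder reaction of a diene with a heterodienophile. The transition state of this step is endo, with the difluoromethyl group as the reference group.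

One saddle point can still be quoted as several barriers. How high is it? From which starting point is it counted? How does its value move when the geometries stay and the level of theory changes? And where does the step lead?

For the numbers ahead, energies are given in electronic energy at ωB97M-V/def2-TZVP//B3LYP-D3(BJ)/def2-SVP in the gas phase and a barrier is counted from the separated molecules, unless something else is named. This saddle point has a barrier of 21.3 kcal/mol in electronic energy above the separated molecules at ωB97M-V/def2-TZVP//B3LYP-D3(BJ)/def2-SVP in the gas phase. The two molecules also form a complex at the reactant end of the path, and this minimum offers a second zero. The same saddle point carries a barrier of 22.8 kcal/mol in electronic energy above the complex of the two partners at ωB97M-V/def2-TZVP//B3LYP-D3(BJ)/def2-SVP in the gas phase. How far apart do the two zeros lie on the level of the geometries? Counted from the complex of the two partners the barrier in electronic energy at B3LYP-D3(BJ)/def2-SVP in the gas phase is 3.6 kcal/mol higher than counted from the separated molecules. The depth of the complex is no sharp number here: in a double-zeta basis close partners borrow each other's basis functions, and that lowers both the complex and the transition state by a few kcal/mol against the separated molecules.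

The next question concerns the level of theory, with every structure left in place. With the saddle point and the minima on both sides kept as optimised at B3LYP-D3(BJ)/def2-SVP, the barrier in electronic energy above the separated molecules in the gas phase comes to 14.7 kcal/mol at B3LYP-D3(BJ)/def2-SVP, 20.8 kcal/mol at B3LYP-D3(BJ)/def2-TZVP, 21.1 kcal/mol at M06-2X/def2-TZVP, 18.1 kcal/mol at ωB97X-D/def2-SVP and 21.3 kcal/mol at ωB97M-V/def2-TZVP. Each of these values can also be set beside the starting value on its own. Going from B3LYP-D3(BJ)/def2-SVP to B3LYP-D3(BJ)/def2-TZVP//B3LYP-D3(BJ)/def2-SVP, in electronic energy in the gas phase, raises the barrier, counted from the separated molecules, by 6.1 kcal/mol. Likewise, going from B3LYP-D3(BJ)/def2-SVP to M06-2X/def2-TZVP//B3LYP-D3(BJ)/def2-SVP, in electronic energy in the gas phase, raises the barrier, counted from the separated molecules, by 6.4 kcal/mol. In the same way, going from B3LYP-D3(BJ)/def2-SVP to ωB97X-D/def2-SVP//B3LYP-D3(BJ)/def2-SVP, in electronic energy in the gas phase, raises the barrier, counted from the separated molecules, by 3.4 kcal/mol.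

What remains is the far end of the path, where the ring stands closed. The step shows a -22.6 kcal/mol reaction energy in electronic energy between the minima at the two ends of the path at B3LYP-D3(BJ)/def2-SVP in the gas phase. The step also shows a -25.1 kcal/mol reaction energy in electronic energy between the minima at the two ends of the path at ωB97M-V/def2-TZVP//B3LYP-D3(BJ)/def2-SVP in the gas phase.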